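The question is how high the barrier of the step `c1cc([C:3]#[C:7][CH2:1][O:4][CH:9]=[CH2:5])ccn1>>c1cc([C:3]([CH2:5][CH:9]=[O:4])=[C:7]=[CH2:1])ccn1` lies and what its transition state looks like. The forecaster could see the structures, the bonds that change, the level and the medium, and it could see no number of the calculation.

The drawing gives the following connections. A pyridine ring stands on the alkyne carbon C3. The alkyne runs from C3 to C7, C7 carries the methylene carbon C1, and C1 is joined through O4 to the vinyl group made of C9 and C5. The new bond C5-C3 closes a ring of six reacting atoms, with C9, O4, C1 and C7 as its other members, and O4-C1 breaks. On the way to the product, C9-O4 rises to a double bond, C5-C9 drops to a single bond and C1-C7 rises to a double bond. The alkyne between C3 and C7 ends as one of the two double bonds of an allene, and C9 and O4 end as an aldehyde group. As drawn, from left to right, this step is a propargyl Claisen-type [3,3]-sigmatropic rearrangement to an allene.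

The forecaster reasoned that trading the vinyl ether and the alkyne for a carbonyl group should make the step clearly exothermic. The forecaster expected the aryl group on C3 to help delocalize the character developing at that carbon as it rehybridizes toward an allene center. It thought this should shave a little from the barrier. It reasoned that the remote pyridine nitrogen should add little further effect. The forecaster expected the forming C5-C3 bond to be long and the breaking O4-C1 bond to be stretched only modestly. The forecaster concluded from the exothermicity and these loose distances that the transition state should be early.

Energies come first. Barriers are counted from the minimum at the reactant end of the path; unless something else is named they are given in electronic energy, in the gas phase, at ωB97M-V/def2-TZVP//B3LYP-D3(BJ)/def2-SVP. The calculation gives a barrier in electronic energy above the minimum at the reactant end of the path at ωB97M-V/def2-TZVP//B3LYP-D3(BJ)/def2-SVP in the gas phase that comes to 32.6 kcal/mol. The blind forecast of 28.0 kcal/mol for the barrier in electronic energy above the minimum at the reactant end of the path at ωB97M-V/def2-TZVP//B3LYP-D3(BJ)/def2-SVP in the gas phase lies 4.6 kcal/mol under the calculated value. The step as a whole comes out with a reaction energy in electronic energy between the minima at the two ends of the path at ωB97M-V/def2-TZVP//B3LYP-D3(BJ)/def2-SVP in the gas phase that comes to -22.3 kcal/mol.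

Now the saddle point itself. The optimised structure has a single imaginary frequency of 520i cm-1. The path has a single stage.

Next come the distances of the two bonds on the drawing. The bond that breaks begins with an O4-C1 distance of 1.42 Å at the reactant end of the path, and the saddle point has an O4-C1 distance of 1.82 Å at the transition state. The forecast of 1.92 Å for O4-C1 is 0.10 Å longer than the calculated value and counts as a hit. The new bond ends with a C5-C3 distance of 1.52 Å at the product end of the path, and the saddle point has a C5-C3 distance of 2.22 Å at the transition state. The forecast of 2.25 Å for C5-C3 is 0.03 Å longer than the calculated value and counts as a hit.

How far have the bonds of the ring come? Bond orders are Wiberg bond orders in the IAO basis and charges are IAO charges, at B3LYP-D3(BJ)/def2-SVP. The two bonds on the drawing show C5-C3 with a bond order of 0.33 at the transition state and O4-C1 with a bond order of 0.50. The bonds next to the one that breaks show C9-O4 with a bond order of 1.37 and C1-C7 with a bond order of 1.39. The vinyl and alkyne parts of the ring show C5-C9 with a bond order of 1.51 and C7-C3 with a bond order of 2.32.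

Then the charges at the four ends of the two drawn bonds. The oxygen pairs O4 with a charge of -0.32 e at the reactant end of the path with O4 with a charge of -0.39 e at the transition state. Its former partner pairs C1 with a charge of -0.05 e at the reactant end of the path with C1 with a charge of -0.12 e at the transition state. The vinyl end pairs C5 with a charge of -0.36 e at the reactant end of the path with C5 with a charge of -0.31 e at the transition state. The alkyne end pairs C3 with a charge of -0.04 e at the reactant end of the path with C3 with a charge of -0.01 e at the transition state.

The last question concerns the position of the saddle point along the path. C5-C3 stands at 33% of its change in bond order. O4-C1 stands at 48% of its change in bond order. C5-C3 makes up 41% of the stretching of the two forming and breaking bonds in the imaginary mode, and O4-C1 makes up 59% of the stretching of the two forming and breaking bonds in the imaginary mode. The two forming and breaking bonds have made 40% of their change in bond order on average at the transition state. On the look of the transition state, the blind forecast that the transition state would be early does not hold: this is a central transition state.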